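`C[C:1](=[O:6])[C@@H:3](c1ccncc1)[SiH3:5]>>C/[C:1]([O:6][SiH3:5])=[CH:3]\c1ccncc1`

`C[C:1](=[O:6])[C@@H:3](C(F)(F)F)[SiH3:5]>>C/[C:1]([O:6][SiH3:5])=[CH:3]\C(F)(F)F`

One class holds both reactions shown: taken from left to right as drawn, either one is a 1,3-shift of a silyl group from carbon to oxygen.

One group is swapped between the two structures and nothing else: the 4-pyridyl group of the 4-pyridyl member is a trifluoromethyl group in the trifluoromethyl member. Left-hand side, either member: a ketone. C1 is the carbonyl carbon, double-bonded to O6, with a methyl group on it, and C3 next door carries one hydrogen, the silyl group through Si5, and the swapped group. Right-hand side, either member: a silyl enol ether. C1 and C3 are joined by a double bond, C1 holds the methyl group and O6, and O6 holds the silyl group. Bond changes, the same for both: Si5-O6 is the new bond, Si5-C3 is lost, C3-C1 rises to a double bond, and C1-O6 drops to a single bond. Now the swapped group. On both sides it stands directly on C3, one of the atoms whose bonds change, and it is attached there through carbon: in the 4-pyridyl member a ring carbon opposite the ring nitrogen, in the trifluoromethyl member the carbon that bears the three fluorines.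

Lower means further towards the negative; at 1.0 kcal/mol or less apart, two reaction energies are too close to call; neither the kind of energy nor the medium changes: each number is an electronic reaction energy in the gas phase; at neither level is a structure relaxed again: reactants and products stand as optimised at B3LYP-D3(BJ)/def2-SVP; for both members the reaction energy is taken between the reactant and the product, each at its lowest located minimum, right-hand side less left-hand side.

The 4-pyridyl member's reaction energy at B3LYP-D3(BJ)/def2-SVP amounts to -8.5 kcal/mol, the trifluoromethyl member's to -7.2 kcal/mol: the 4-pyridyl member is lower in reaction energy by 1.3 kcal/mol.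

At ωB97M-V/def2-TZVP the 4-pyridyl member shows a reaction energy of -9.7 kcal/mol, the trifluoromethyl member one of -9.4 kcal/mol; neither is named as the lower, since 0.3 kcal/mol is too close to call.

On paper, the trifluoromethyl member's reaction forwards and the 4-pyridyl member's backwards add up to an exchange, whose energy is the trifluoromethyl member's reaction energy less the 4-pyridyl member's.

Between B3LYP-D3(BJ)/def2-SVP and ωB97M-V/def2-TZVP the shifts in reaction energy are -1.2 kcal/mol for the 4-pyridyl member, -2.2 kcal/mol for the trifluoromethyl member; with its sign, the difference is +1.3 kcal/mol before and +0.3 kcal/mol after the change, 1.0 kcal/mol apart.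

For 196 counted pairs from 185 reactions of the class, signs aside, the median is 1.6 kcal/mol for a reaction energy's shift and 0.6 kcal/mol for a difference's change, and 1.2 kcal/mol bounds the change in eight pairs out of ten; 145 pairs can be ranked at B3LYP-D3(BJ)/def2-SVP, and at ωB97M-V/def2-TZVP the ranking is unchanged in 129, reversed in none and lost, as too close, in 16; the pairs counted for the class include this pair.

Given a further pair from this class, the difference at ωB97M-V/def2-TZVP can be put equal to the one at B3LYP-D3(BJ)/def2-SVP, a rule that is off by 1.2 kcal/mol or less eight times out of ten; in 129 of the 145 ranked pairs the lower member stays the same; a difference changes by 0.6 kcal/mol in the median, a reaction energy on its own shifts by 1.6 kcal/mol: at least twice as much; whether either level is right in itself, these counts do not say.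

The rule, applied to this pair, misses by 1.0 kcal/mol, within the 1.2 kcal/mol allowed; the 4-pyridyl member lies lower at B3LYP-D3(BJ)/def2-SVP, while at ωB97M-V/def2-TZVP no lower member can be named.

How often such an estimate holds was counted on some computed cases of the class; for further cases it may hold less often.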